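`Fc1c(F)c(F)c([C:5]([CH:9]=[C:4]=[O:6])=[O:8])c(F)c1F.[CH:1]#[CH:3]`

What can be trusted before any calculation? Only the drawing. C5 carries a pentafluorophenyl ring and the carbonyl oxygen O8. Its neighbour C9 bears one hydrogen and is bonded to the ketene carbon C4, which holds O6. The other molecule, acetylene, has nothing on C1 and C3 except hydrogen. Written out, the step is `Fc1c(F)c(F)c([C:5]([CH:9]=[C:4]=[O:6])=[O:8])c(F)c1F.[CH:1]#[CH:3]>>Fc1c(F)c(F)c(-[c:5]2[cH:9][c:4](=[O:6])[cH:3][cH:1][o:8]2)c(F)c1F`.

The step drawn here, read from left to right, is a [4+2] cycloaddition of an alpha-oxoketene with an alkyne to a 4H-pyran-4-one.

Which bonds have to appear? O8-C1 forms and C4-C3 forms. The product holds a six-membered ring.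

What could be guessed from this alone? The forecaster judged C4 to be very electrophilic. Acetylene was expected to be a poor partner, with no activating group and a stiff triple bond. The forecaster reasoned that the fluorinated ring would pull electron density from the reacting chain and assist attack at C4. The forecaster concluded that the poor partner would raise the barrier. For the reaction energy, the forecaster reasoned that a triple bond, a ketene double bond and the C5-O8 double bond would be traded for two ring double bonds and two new sigma bonds. It expected the conjugated product ring to add further stabilisation. The step should release a great deal of energy.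

Any number needs its terms stated: what follows is electronic energy at ωB97M-V/def2-TZVP on geometries from B3LYP-D3(BJ)/def2-SVP in the gas phase wherever nothing else is named, with each barrier counted from the separated molecules.

How high is the barrier, then? The calculation arrives at a 21.7 kcal/mol barrier in electronic energy above the separated molecules at ωB97M-V/def2-TZVP//B3LYP-D3(BJ)/def2-SVP in the gas phase.

The blind forecast of 27.0 kcal/mol for the barrier in electronic energy above the separated molecules at ωB97M-V/def2-TZVP//B3LYP-D3(BJ)/def2-SVP in the gas phase came out 5.3 kcal/mol too high.

Does that figure depend on the method chosen? With the saddle point and the minima on both sides kept as optimised at B3LYP-D3(BJ)/def2-SVP, the barrier in electronic energy above the separated molecules in the gas phase comes to 14.0 kcal/mol at B3LYP-D3(BJ)/def2-SVP, 12.1 kcal/mol at B3LYP-D3(BJ)/6-31G(d), 22.4 kcal/mol at M06-2X/def2-TZVP and 21.7 kcal/mol at ωB97M-V/def2-TZVP.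

How far does each swap move the barrier from the level that supplied the geometries? In electronic energy in the gas phase, the change from B3LYP-D3(BJ)/def2-SVP to B3LYP-D3(BJ)/6-31G(d)//B3LYP-D3(BJ)/def2-SVP lowers the barrier, counted from the separated molecules, by 1.9 kcal/mol. On the other side, in electronic energy in the gas phase, the change from B3LYP-D3(BJ)/def2-SVP to M06-2X/def2-TZVP//B3LYP-D3(BJ)/def2-SVP raises the barrier, counted from the separated molecules, by 8.4 kcal/mol.

Where does the step lead?

The path ends with a -54.5 kcal/mol reaction energy in electronic energy between the minima at the two ends of the path at ωB97M-V/def2-TZVP//B3LYP-D3(BJ)/def2-SVP in the gas phase.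

The same path carries a -59.6 kcal/mol reaction energy in electronic energy between the minima at the two ends of the path at B3LYP-D3(BJ)/def2-SVP in the gas phase.

The step delivers a -57.7 kcal/mol reaction energy in electronic energy between the separate, relaxed molecules of the two sides at ωB97M-V/def2-TZVP//B3LYP-D3(BJ)/def2-SVP in the gas phase.

The blind forecast of -60.0 kcal/mol for the reaction energy in electronic energy between the separate, relaxed molecules of the two sides at ωB97M-V/def2-TZVP//B3LYP-D3(BJ)/def2-SVP in the gas phase came out 2.3 kcal/mol too low.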